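`CCOC[C:8][N:5](C)C.C[SiH3:3]`

A dimethylamino group and an ethoxymethyl group sit on the reacting carbon C8 of `CCOC[C:8][N:5](C)C`, and a methyl group sits on the reacting silicon Si3 of `C[SiH3:3]`; the product drawn is `CCOC[C@@H:8]([N:5](C)C)[SiH2:3]C`. The step drawn here, read from left to right, is an insertion of a singlet carbene into the Si-H bond of a hydrosilane. As drawn, C8 has two bonds and bears no hydrogen, while Si3 bears three hydrogens, H3 among them. The nitrogen N5 is attached directly to C8, and the ether oxygen stands one carbon away from it, on the methylene group of the ethoxymethyl chain. On the product side two bonds are new. C8-Si3 forms between the carbene carbon and the silicon atom. C8-H3 forms between that same carbon and the hydrogen drawn on silicon in the reactant. Si3-H3 breaks, which leaves two hydrogens on silicon. C8 has four bonds in the product, to four different groups, and the drawing specifies its configuration, which makes C8 a stereocentre absent from the carbene. Every atom of the two reactants appears in the one product, and the drawing has no by-product. Energies, geometries and harmonic frequencies alike come from B3LYP-D3(BJ)/def2-SVP, gas phase; throughout this class two molecules become one; both reaction energies are taken between the separate, relaxed molecules of the two sides, the reactant side's energy being taken off the product side's. This step has an electronic reaction energy of -56.1 kcal/mol; with zero-point energy it stands at -51.5 kcal/mol: a correction of +4.6 kcal/mol. Every vibration keeps some energy even at absolute zero, its zero-point energy; where two molecules join, part of their translation and rotation turns into new vibrations, which add to the product side's zero-point energy. Leaving the class aside and counting all 22,029 computed steps in which two molecules become one, none larger than 28 non-hydrogen atoms, around a median of +4.5 kcal/mol, four in five of the corrections lie from +3.4 kcal/mol to +5.6 kcal/mol; so a step of no known class is estimated by its electronic reaction energy plus 4.5 kcal/mol, with 1.1 kcal/mol as the margin. That count is mostly of cycloadditions, though, and a whole class of any kind can lie outside its margin. Counting this class alone, 39 steps give a median correction of +5.0 kcal/mol, four in five between +4.4 kcal/mol and +5.6 kcal/mol; this step's own correction lies inside that range. For a further step of the class: add 5.0 kcal/mol to its electronic reaction energy to obtain the one with zero-point energy; margin 0.6 kcal/mol, as far as that range reaches from the median; neither margin says how accurate a reaction energy is at this level: each measures the spread of the correction. On this step, by the count of molecules alone, -56.1 kcal/mol plus 4.5 kcal/mol gives -51.6 kcal/mol, 0.1 kcal/mol from the computed -51.5 kcal/mol: inside the count's margin of 1.1 kcal/mol. The class's rule, worked likewise: -56.1 kcal/mol plus 5.0 kcal/mol gives -51.1 kcal/mol, 0.4 kcal/mol from the computed -51.5 kcal/mol, inside the class's margin of 0.6 kcal/mol; on this step the rule by the count of molecules is the closer of the two.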